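The bonds to be made and broken can be read from the labelled reaction `O=[C:7]=[CH:4]F.C1C[CH:9]=[CH:6]O1>>O=[C:7]1[C@H:4](F)[C@H:9]2CCO[C@@H:6]12`. The step drawn here, read from left to right, is a [2+2] cycloaddition of a ketene with an alkene to a cyclobutanone. On the left stand two molecules. One is the ketene `O=[C:7]=[CH:4]F`, whose C4 and C7 are joined by a double bond. The other is the alkene `[CH:9]1=[CH:6]OCC1`, a five-membered ring with one oxygen atom in it. Its double bond joins C6 and C9. On the right stands one molecule, the cyclobutanone `O=[C:7]1[C@H:4](F)[C@H:9]2CCO[C@@H:6]12`, in which a four-membered ring and a five-membered ring share one edge. Two bonds form: C4-C9 and C7-C6. C4-C7 drops to a single bond, and C6-C9 drops to a single bond. Among the reacting atoms, C4 carries the fluorine and one hydrogen, C7 the carbonyl oxygen, C6 the ring oxygen and one hydrogen, and C9 a ring methylene and one hydrogen. The product as drawn has a defined configuration at C4, C6 and C9. The class is one in which two molecules become one; the level is B3LYP-D3(BJ)/def2-SVP in the gas phase, for geometries and harmonic frequencies too; for both reaction energies the reactant side's energy is taken off the product side's: a difference between the separate, relaxed molecules of the two sides. For this step the calculation gives a reaction energy of -36.3 kcal/mol in electronic energy and of -32.4 kcal/mol with zero-point energy: its correction is +3.9 kcal/mol. Zero-point energy is what vibrations hold even at absolute zero; one molecule made from two has more vibrations than the two had together. Leaving the class aside and counting all 22,029 computed steps in which two molecules become one, none larger than 28 non-hydrogen atoms, the middle one of the corrections is +4.5 kcal/mol; four in five stay between +3.4 kcal/mol and +5.6 kcal/mol; without a class to go by, the estimate is the electronic reaction energy plus 4.5 kcal/mol, give or take 1.1 kcal/mol. That count is mostly of cycloadditions, though, and a whole class of any kind can lie outside its margin. In this class by itself 85 steps are counted: a median correction of +4.1 kcal/mol, with four in five from +3.5 kcal/mol to +5.0 kcal/mol; this step lies inside that range. The reaction energy with zero-point energy of a further step of this class is estimated by its electronic reaction energy plus 4.1 kcal/mol, the margin being 0.9 kcal/mol, that range's farthest reach from its median; a margin here is on the correction alone, not on the reaction energy's own accuracy. This step by the coarser rule: -31.8 kcal/mol, against -32.4 kcal/mol from the calculation, a gap of 0.6 kcal/mol, inside that rule's margin of 1.1 kcal/mol. The class's rule on this step: -36.3 kcal/mol plus 4.1 kcal/mol gives -32.2 kcal/mol, 0.2 kcal/mol from the computed -32.4 kcal/mol, inside the class's margin of 0.9 kcal/mol; the nearer estimate is the class's.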